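`C[C:1]([CH:5]=[CH2:7])=[CH2:4].C[C:9](C)=[CH:3]C(=O)C(F)(F)F`

How far does the barrier of this step differ from one level of theory to the next?

Begin with the ring of reacting atoms at the saddle point: six atoms, C1, C4, C9, C3, C7 and C5, in the step `C[C:1]([CH:5]=[CH2:7])=[CH2:4].C[C:9](C)=[CH:3]C(=O)C(F)(F)F>>C[C:1]1=[CH:5][CH2:7][C@@H:3](C(=O)C(F)(F)F)[C:9](C)(C)[CH2:4]1`.

The step drawn here, read from left to right, is a Diels-Alder reaction.

Now read the drawing round that ring. C7-C3 and C4-C9 are the two new bonds. C1-C4, C7-C5 and C3-C9 each drop to a single bond, and C5-C1 rises to a double bond. The transition state is endo, with the trifluoroacetyl carbonyl group s-cis to the reacting C3-C9 double bond.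

The saddle point and the minima on both sides were optimised at B3LYP-D3(BJ)/def2-SVP, and every other level here is a single point on those geometries. That leaves three open questions. How high is the barrier at each level? What reaction energy goes with it? And how far does each single point stand from the level of the geometries?

For the numbers that follow, the level is B3LYP-D3(BJ)/def2-SVP in the gas phase, the energies are given in electronic energy and a barrier is counted from the separated molecules, unless something else is named.

The starting point is an 11.5 kcal/mol barrier at B3LYP-D3(BJ)/def2-SVP in the gas phase, in electronic energy, above the separated molecules. For the step as a whole the calculation finds a reaction energy of -40.4 kcal/mol at B3LYP-D3(BJ)/def2-SVP in the gas phase, in electronic energy, between the separate, relaxed molecules of the two sides.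

Now the single points, one functional after another, and we take the one with two basis sets to begin with. Its first basis set gives a 15.5 kcal/mol barrier at M06-2X/6-311+G(d,p)//B3LYP-D3(BJ)/def2-SVP in the gas phase, in electronic energy, above the separated molecules. The step as a whole comes to a reaction energy of -42.5 kcal/mol at M06-2X/6-311+G(d,p)//B3LYP-D3(BJ)/def2-SVP in the gas phase, in electronic energy, between the separate, relaxed molecules of the two sides. As for the shift, set against B3LYP-D3(BJ)/def2-SVP, M06-2X/6-311+G(d,p)//B3LYP-D3(BJ)/def2-SVP raises the barrier, counted from the separated molecules, by 4.0 kcal/mol; both barriers are in electronic energy in the gas phase.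

Its second basis set gives a 17.9 kcal/mol barrier at M06-2X/def2-TZVP//B3LYP-D3(BJ)/def2-SVP in the gas phase, in electronic energy, above the separated molecules. Beside that barrier stands a reaction energy of -40.0 kcal/mol at M06-2X/def2-TZVP//B3LYP-D3(BJ)/def2-SVP in the gas phase, in electronic energy, between the separate, relaxed molecules of the two sides. Here the shift reads differently: set against B3LYP-D3(BJ)/def2-SVP, M06-2X/def2-TZVP//B3LYP-D3(BJ)/def2-SVP raises the barrier, counted from the separated molecules, by 6.4 kcal/mol; both barriers are in electronic energy in the gas phase.

The next functional on these structures yields a 13.9 kcal/mol barrier at PBE0-D3(BJ)/def2-TZVP//B3LYP-D3(BJ)/def2-SVP in the gas phase, in electronic energy, above the separated molecules. With it comes a reaction energy of -43.3 kcal/mol at PBE0-D3(BJ)/def2-TZVP//B3LYP-D3(BJ)/def2-SVP in the gas phase, in electronic energy, between the separate, relaxed molecules of the two sides. Its shift is this: set against B3LYP-D3(BJ)/def2-SVP, PBE0-D3(BJ)/def2-TZVP//B3LYP-D3(BJ)/def2-SVP raises the barrier, counted from the separated molecules, by 2.4 kcal/mol; both barriers are in electronic energy in the gas phase.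

The remaining functional yields an 18.4 kcal/mol barrier at ωB97M-V/def2-TZVP//B3LYP-D3(BJ)/def2-SVP in the gas phase, in electronic energy, above the separated molecules. The step as a whole then stands at a reaction energy of -42.4 kcal/mol at ωB97M-V/def2-TZVP//B3LYP-D3(BJ)/def2-SVP in the gas phase, in electronic energy, between the separate, relaxed molecules of the two sides. For this last single point, set against B3LYP-D3(BJ)/def2-SVP, ωB97M-V/def2-TZVP//B3LYP-D3(BJ)/def2-SVP raises the barrier, counted from the separated molecules, by 6.9 kcal/mol; both barriers are in electronic energy in the gas phase.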